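What happens, step by step, when an alcohol passes two hydrogens straight to a carbonyl group, and how high is the climb?

Good question; let us go slowly and start from the drawing. In `C[CH2:4][OH:9]`, C4 carries a methyl group, the hydroxyl oxygen O9 with its hydrogen H9, and the hydrogen H4. In `COC(C[C:1](C)=[O:6])OC`, C1 carries a methyl group and the doubly bonded oxygen O6, and next to it stands a methylene group that leads to a carbon with two methoxy groups. The full step as drawn is `C[CH2:4][OH:9].COC(C[C:1](C)=[O:6])OC>>C[CH:4]=[O:9].COC(C[C@H:1](C)[OH:6])OC`. The step drawn here, read from left to right, is an uncatalysed transfer of two hydrogens from an alcohol to a carbonyl group. Read off the two sides, H4-C1 and H9-O6 form, while H4-C4 and O9-H9 break. C4-O9 rises to a double bond and C1-O6 drops to a single bond.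

What would one expect from these structures alone? The forecaster reasoned that the exchange would be costly without a metal or acid to help. It thought that the hydride would have to leave a weakly activated carbon for a carbonyl carbon of modest electrophilicity. It reasoned that the two sides should lie close in energy, and that the transition state should sit near the middle of the path. The forecaster expected H4-C4 and H4-C1 to change in step because H4 would move between two carbons of similar character. It expected the mobile H9 to follow within the same smooth descent, so the path should run in one stage through one transition state.

Now to the calculation. The setting, unless another is named: electronic energy, B3LYP-D3(BJ)/def2-SVP, the gas phase, with a barrier measured from the complex of the two partners. The bond orders are of Wiberg's kind, in the IAO basis and the charges are IAO charges.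

Where does the transition state lie? The transition state comes at 47% of the stretch of the path in which the bonds change. For the bonds around H4 and H9, 47% of the way along the stretch of the path in which the bonds change, the electronic energy at B3LYP-D3(BJ)/def2-SVP in the gas phase lies 33.4 kcal/mol above the complex of the two partners; H4-C1 measures 1.35 Å (bond order 0.45), H9-O6 measures 1.17 Å (0.46), H4-C4 measures 1.33 Å (0.47), O9-H9 measures 1.22 Å (0.41). On its position, the blind forecast that the transition state would be central holds: early or late is judged here by the bond orders: on average the four forming and breaking bonds have come 51% of their way at the transition state (early under 40%, late over 60%), which makes it central; the place on the way, in per cent of the stretch, is a second measure.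

How high is that saddle? The calculation arrives at a barrier of 38.0 kcal/mol at ωB97M-V/def2-TZVP//B3LYP-D3(BJ)/def2-SVP in the gas phase, in electronic energy, above the complex of the two partners. Along the path itself stands a barrier of 33.4 kcal/mol at B3LYP-D3(BJ)/def2-SVP in the gas phase, in electronic energy, above the complex of the two partners. The blind forecast of 42.0 kcal/mol for the barrier in electronic energy above the complex of the two partners at B3LYP-D3(BJ)/def2-SVP in the gas phase turned out 8.6 kcal/mol too high.

How do H9-O6 and H4-C1 run against each other? Along the path H9-O6 and H4-C1 change together. Turning to H4-C4 and H4-C1, the blind forecast that the two bonds would change together along the path is left without a verdict here. And the shape of the whole stretch? The forecast that the path would run in one stage holds: along the path the bonds change in one stage.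

With H4-C4 and O9-H9 in view once more, 96% of the way along the stretch of the path in which the bonds change, the electronic energy at B3LYP-D3(BJ)/def2-SVP in the gas phase lies 17.9 kcal/mol above the complex of the two partners; H4-C1 measures 1.11 Å (bond order 0.85), H9-O6 measures 0.98 Å (0.77), H4-C4 measures 1.79 Å (0.08), O9-H9 measures 1.69 Å (0.10). From the point at 96% of that stretch the energy has 13.6 kcal/mol yet to fall to the minimum at the product end of the path. The calculation closes with a 4.3 kcal/mol reaction energy at B3LYP-D3(BJ)/def2-SVP in the gas phase, in electronic energy, between the minima at the two ends of the path.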